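`C/[N+:2]([CH2-:9])=[CH:6]\C#N.N#CC[CH:1]=[CH2:5]`

What does this step make and what does it consume, atom by atom? The drawing places a cyano group on C6, a methyl group on N2 and a cyanomethyl group on C1: `C/[N+:2]([CH2-:9])=[CH:6]\C#N.N#CC[CH:1]=[CH2:5]>>C[N:2]1[CH2:9][C@@H:1](CC#N)[CH2:5][C@@H:6]1C#N`. As drawn, from left to right, this step is a 1,3-dipolar cycloaddition of an azomethine ylide to an alkene. The ylide is an open chain of three atoms, C9, N2 and C6, with a positive formal charge on N2 and a negative one on C9. C9 is a methylene carbon, and C6 bears one hydrogen beside its cyano group. The alkene is a nitrile whose double bond lies between C1 and C5: C1 bears one hydrogen and the cyanomethyl group, and C5 is a methylene end. The product is a neutral pyrrolidine, a saturated five-membered ring of N2, C9, C1, C5 and C6, with stereocentres at C1 and C6. Two bonds form: C6-C5 joins the cyano-bearing carbon of the ylide to the methylene end of the alkene, and C9-C1 joins the methylene carbon of the ylide to the substituted alkene carbon. C5-C1 drops to a single bond, and the carbon-nitrogen double bond of the ylide is a single bond in the product. No bond breaks outright. One set of geometries, optimised at B3LYP-D3(BJ)/def2-SVP, serves both levels; all energies are electronic energies in the gas phase; reaction energies are differences between the separate, relaxed molecules of the two sides. This step's reaction energy reads -57.0 kcal/mol at B3LYP-D3(BJ)/def2-SVP and -51.1 kcal/mol at B3LYP-D3(BJ)/def2-TZVP; that is a shift of +5.9 kcal/mol. Within the class, over 449 counted steps, the same change of level shifts the reaction energy by +6.7 kcal/mol in the median, by +5.9 kcal/mol to +8.0 kcal/mol in eight of ten; this step, one of those counted, lies at the lower end of that span. For a further step of this class, the reaction energy at B3LYP-D3(BJ)/def2-TZVP is estimated as the one at B3LYP-D3(BJ)/def2-SVP plus 6.7 kcal/mol, allowing 1.3 kcal/mol (how far that span reaches from its median); that margin is on the change of level alone. This step by the rule: -57.0 kcal/mol plus 6.7 kcal/mol comes to -50.3 kcal/mol, against -51.1 kcal/mol at B3LYP-D3(BJ)/def2-TZVP; the two values lie 0.8 kcal/mol apart, inside the margin. This step's reaction energy is better taken from ωB97M-V/def2-TZVP, which on the same geometries gives -64.4 kcal/mol.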